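`C[Si](C)(C)CC[C:9]#[CH:3].C[S:6][OH:5]`

In the alkyne, the terminal carbon C3 bears one hydrogen, and the internal carbon C9 bears a chain of two methylene groups ending in a trimethylsilyl group; its partner is methanesulfenic acid, whose sulfur S6 bears a methyl group and O5, with H5 on O5: `C[Si](C)(C)CC[C:9]#[CH:3].C[S:6][OH:5]>>C[Si](C)(C)CC[C:9](=[CH2:3])[S@@:6](C)=[O:5]`. The step drawn here, read from left to right, is a syn addition of a sulfenic acid to an alkyne over five centres, giving the vinyl sulfoxide. Two bonds form and one breaks, all among the named atoms. O5-H5 breaks, and H5 passes to the terminal carbon, where C3-H5 forms. C9-S6 forms at the internal carbon, the one that carries the silyl chain. C3-C9 drops from a triple to a double bond, and O5-S6 rises from a single to a double bond. In the product, C3 is a methylene end whose two hydrogens are H5 and the one it bore in the alkyne. C9 bears C3, the chain and S6, and no hydrogen. S6 carries the methyl group, O5 and C9, and its configuration is specified in the drawing. O5 bears no hydrogen.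

Every structure stays as optimised in the gas phase; a solvent model changes the energy alone; barriers are told in electronic energy, at B3LYP-D3(BJ)/def2-SVP; a barrier is counted from the separated molecules. This step has a barrier of 6.7 kcal/mol in the gas phase and one of 9.3 kcal/mol in a conductor-like polarizable continuum model of acetonitrile: a change of +2.6 kcal/mol. In the class as counted, 338 steps, the same change of medium shifts the barrier by +3.0 kcal/mol in the median, and by +2.3 kcal/mol to +3.7 kcal/mol in eight of ten; this step, itself counted, lies within that span. As for a further step of this class, add 3.0 kcal/mol to its barrier in the gas phase to estimate the one in the conductor-like model of acetonitrile, the margin being 0.7 kcal/mol (so far does the span reach from its median); the margin tells how well the one medium's barrier can stand in for the other's, nothing on the continuum model's accuracy. With this step's own numbers the rule reads 6.7 kcal/mol plus 3.0 kcal/mol, or 9.7 kcal/mol; in the conductor-like model of acetonitrile the calculation finds 9.3 kcal/mol; the gap, 0.4 kcal/mol, lies inside the margin; the barrier in the gas phase, left as it is, lies 2.6 kcal/mol from the value computed in the conductor-like model of acetonitrile.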